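The groups on the reacting atoms can be read straight off the drawing: `[CH3:9][OH:8].C[C@H](c1ccc(Br)cc1)[CH:4]=[O:6]>>[CH2:9]=[O:8].C[C@H](c1ccc(Br)cc1)[CH2:4][OH:6]`. C9 is the carbon of methanol, and it carries H9 and the hydroxyl oxygen O8, which holds H8. C4 is an aldehyde carbon double-bonded to O6, and next to it sits a carbon with a methyl group and a bromophenyl ring. H9-C9 breaks and H9-C4 forms, while O8-H8 breaks and H8-O6 forms. C9-O8 rises to a double bond and C4-O6 drops to a single bond.

The step drawn here, read from left to right, is an uncatalysed transfer of two hydrogens from an alcohol to a carbonyl group.

The forecaster reasoned that both hydrogens would have to move at once. With no metal or Lewis acid on the carbonyl, one would expect charge separation to be poorly compensated. The forecaster judged that the aryl ring would give no electronic help. It expected nothing to bring the barrier down much. The forecaster reasoned that the new carbonyl at C9 would lack any alkyl group to stabilize it. The carbonyl lost at C4 should have that help from its substituent. Trading one for the other was expected to make the step uphill.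

How high is the climb, and where does the step end? Energies are given in electronic energy at ωB97M-V/def2-TZVP//B3LYP-D3(BJ)/def2-SVP in the gas phase, unless something else is named, and a barrier is counted from the separated molecules. The calculation gives a barrier of 30.5 kcal/mol in electronic energy above the separated molecules at ωB97M-V/def2-TZVP//B3LYP-D3(BJ)/def2-SVP in the gas phase. On the height of the climb, the blind forecast of 40.0 kcal/mol for the barrier in electronic energy above the separated molecules at ωB97M-V/def2-TZVP//B3LYP-D3(BJ)/def2-SVP in the gas phase lies 9.5 kcal/mol over the calculated value.

Next comes zero-point energy, with a barrier of 28.3 kcal/mol in electronic energy with zero-point energy above the separated molecules at ωB97M-V/def2-TZVP//B3LYP-D3(BJ)/def2-SVP in the gas phase. The enthalpy of activation is the heat that must be put in, at constant pressure, to bring the separated molecules to the saddle point. For that quantity the step has a barrier of 27.0 kcal/mol in enthalpy above the separated molecules at ωB97M-V/def2-TZVP//B3LYP-D3(BJ)/def2-SVP in the gas phase. Free energy brings a barrier of 40.8 kcal/mol in free energy (harmonic, 1 atm) above the separated molecules at ωB97M-V/def2-TZVP//B3LYP-D3(BJ)/def2-SVP in the gas phase. The treatment of the low modes brings a barrier of 41.1 kcal/mol in free energy (low modes after Grimme, 1 atm) above the separated molecules at ωB97M-V/def2-TZVP//B3LYP-D3(BJ)/def2-SVP in the gas phase. The change of standard state brings a barrier of 38.9 kcal/mol in free energy (harmonic, 1 M) above the separated molecules at ωB97M-V/def2-TZVP//B3LYP-D3(BJ)/def2-SVP in the gas phase. Both changes at once bring a barrier of 39.2 kcal/mol in free energy (low modes after Grimme, 1 M) above the separated molecules at ωB97M-V/def2-TZVP//B3LYP-D3(BJ)/def2-SVP in the gas phase.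

The step shows a reaction energy of 2.2 kcal/mol in electronic energy between the minima at the two ends of the path at ωB97M-V/def2-TZVP//B3LYP-D3(BJ)/def2-SVP in the gas phase. The same path shows a reaction energy of 1.9 kcal/mol in electronic energy between the minima at the two ends of the path at B3LYP-D3(BJ)/def2-SVP in the gas phase. The separated molecules show a reaction energy of 4.2 kcal/mol in electronic energy between the separate, relaxed molecules of the two sides at ωB97M-V/def2-TZVP//B3LYP-D3(BJ)/def2-SVP in the gas phase. The blind forecast of 7.0 kcal/mol for the reaction energy in electronic energy between the separate, relaxed molecules of the two sides at ωB97M-V/def2-TZVP//B3LYP-D3(BJ)/def2-SVP in the gas phase lies 2.8 kcal/mol over the calculated value.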